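`[CH2:5]=[N+:3]=[N-:1].COC(=O)C[C:4]#[CH:6]>>COC(=O)C[C:4]1=[CH:6][N:1]=[N:3][CH2:5]1`

`C[CH:5]=[N+:3]=[N-:1].COC(=O)C[C:4]#[CH:6]>>COC(=O)C[C:4]1=[CH:6][N:1]=[N:3][C@@H:5]1C`

Each of the two reactions drawn here, read from left to right, is a 1,3-dipolar cycloaddition of a diazo compound to an alkyne.

The single change between the two structures is on C5: it carries two hydrogens in the hydrogen member, and in the methyl member a methyl group replaces one of them. The diazo compound is diazomethane in the hydrogen member and diazoethane in the methyl member, each with a chain of three atoms, C5, N3 and N1, and with a positive charge drawn on N3 and a negative charge on N1. The alkyne partner is the same in both: a terminal alkyne with C4 triple-bonded to C6, where C6 carries a hydrogen and C4 carries a methylene linked to a methyl ester. In both members, two bonds form: C5-C4 and N1-C6. C5-N3 drops to a single bond, and C4-C6 goes from a triple to a double bond. As drawn, no bond breaks. The methyl group sits directly on C5, an atom that takes on one of the new bonds. Each product is a five-membered ring of C4, C6, N1, N3 and C5, with N1 and N3 double-bonded. C5 is a methylene in the hydrogen member's product, and in the methyl member's it is a stereocentre bearing the methyl group, drawn as one configuration.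

The two barriers have the same kind of zero: the separated molecules; two barriers that lie 1.0 kcal/mol or less apart count as too close to call; one set of geometries, from B3LYP-D3(BJ)/def2-SVP, serves both levels; the kind of energy and the medium stay the same throughout: electronic energy, in the gas phase.

At B3LYP-D3(BJ)/def2-SVP the barrier is 12.1 kcal/mol for the hydrogen member and 9.4 kcal/mol for the methyl member; the methyl member's is the lower by 2.7 kcal/mol.

The hydrogen member's barrier stands at 14.8 kcal/mol and the methyl member's at 12.1 kcal/mol at B3LYP-D3(BJ)/def2-TZVP: the two lie 2.7 kcal/mol apart, and the methyl member has the lower barrier.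

With the change of level the hydrogen member's barrier moves by +2.7 kcal/mol and the methyl member's by +2.7 kcal/mol; the gap, the methyl member's barrier less the hydrogen member's, stays at -2.7 kcal/mol: unchanged to the tenth.

With 407 pairs of 380 reactions of this class counted, the median size of a barrier's move is 2.5 kcal/mol, that of a gap's move 0.4 kcal/mol; 1.0 kcal/mol or less is the move of eight gaps in ten; of the 282 pairs whose gap is called at B3LYP-D3(BJ)/def2-SVP, the order at B3LYP-D3(BJ)/def2-TZVP is the same in 247, the reverse in 1 and too close to call in 34; this pair is one of those counted.

Where a further pair of the class comes in, the gap at B3LYP-D3(BJ)/def2-SVP stands for the gap at B3LYP-D3(BJ)/def2-TZVP, give or take 1.0 kcal/mol in eight cases of ten; a barrier by itself moves by 2.5 kcal/mol in the median, at least twice as far as a gap (0.4 kcal/mol); the 1.0 kcal/mol comes from the spread of the gaps' moves and says nothing of the error of either level.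

Here the gap moves by 0.0 kcal/mol, which is within the allowance of 1.0 kcal/mol; the order of the two holds, with the methyl member the lower at B3LYP-D3(BJ)/def2-SVP as at B3LYP-D3(BJ)/def2-TZVP.

How often such an estimate holds was counted on some computed cases of the class; for further cases it may hold less often.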